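As drawn, the two partners are the linear three-atom species `[N-:3]=[N+:1]=[O:6]`, with terminal atoms N3 and O6 on either side of N1, and the six-membered ring compound `COC(=O)C1=CC(=O)[CH:5]=[CH:9]C1=O`. In the latter, C5 and C9 are the two ends of a ring double bond. Each of them carries one hydrogen and stands next to a ring carbonyl group; the methyl ester group sits on the other double bond of the ring, on the carbon beside the carbonyl group that adjoins C9. In the step, O6-C5 forms and N3-C9 forms, and C5-C9 and N1-O6 each drop to a single bond. The product `COC(=O)C1=CC(=O)[C@@H:5]2[O:6][N:1]=[N:3][C@@H:9]2C1=O` has a new five-membered ring fused to the six-membered one.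

From the structures alone, the forecaster reasoned that the three-atom partner is a reluctant one. It thought that bending this strongly bonded linear unit toward the alkene would cost a great deal before bonding pays back. The forecaster argued that the two flanking carbonyl groups and the ester group should ease the addition, but it judged that the sluggishness of the three-atom partner would still decide the height of the barrier. For the reaction energy, the forecaster reasoned that two new single bonds would be set against the lost conjugation of the ring double bond and the stabilisation given up by the three-atom unit. It expected a fragile product lying below the separated reactants.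

For the energies that come next, the level is ωB97M-V/def2-TZVP//B3LYP-D3(BJ)/def2-SVP in the gas phase and the energies are given in electronic energy, unless something else is named; a barrier is counted from the separated molecules. The saddle point, in which the reacting atoms form a ring of five atoms, is reached with a barrier of 29.6 kcal/mol in electronic energy above the separated molecules at ωB97M-V/def2-TZVP//B3LYP-D3(BJ)/def2-SVP in the gas phase. On the height of this climb, the blind forecast of 27.0 kcal/mol for the barrier in electronic energy above the separated molecules at ωB97M-V/def2-TZVP//B3LYP-D3(BJ)/def2-SVP in the gas phase was 2.6 kcal/mol too low. Across the step as a whole the calculation gives a reaction energy of -1.4 kcal/mol in electronic energy between the separate, relaxed molecules of the two sides at ωB97M-V/def2-TZVP//B3LYP-D3(BJ)/def2-SVP in the gas phase. The blind forecast of -16.0 kcal/mol for the reaction energy in electronic energy between the separate, relaxed molecules of the two sides at ωB97M-V/def2-TZVP//B3LYP-D3(BJ)/def2-SVP in the gas phase was 14.6 kcal/mol too low.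

The same saddle point carries other values at other levels: keeping the structures of the saddle point and of the minima on both sides as B3LYP-D3(BJ)/def2-SVP gave them, the barrier in electronic energy above the separated molecules in the gas phase is 25.7 kcal/mol at B3LYP-D3(BJ)/def2-SVP, 29.1 kcal/mol at B3LYP-D3(BJ)/def2-TZVP, 27.6 kcal/mol at M06-2X/6-31G(d), 25.3 kcal/mol at PBE0-D3(BJ)/def2-SVP and 29.6 kcal/mol at ωB97M-V/def2-TZVP. Against the level of the geometry, going from B3LYP-D3(BJ)/def2-SVP to B3LYP-D3(BJ)/def2-TZVP//B3LYP-D3(BJ)/def2-SVP, in electronic energy in the gas phase, raises the barrier, counted from the separated molecules, by 3.4 kcal/mol. Likewise, going from B3LYP-D3(BJ)/def2-SVP to M06-2X/6-31G(d)//B3LYP-D3(BJ)/def2-SVP, in electronic energy in the gas phase, raises the barrier, counted from the separated molecules, by 2.0 kcal/mol. Finally, going from B3LYP-D3(BJ)/def2-SVP to PBE0-D3(BJ)/def2-SVP//B3LYP-D3(BJ)/def2-SVP, in electronic energy in the gas phase, moves the barrier, counted from the separated molecules, by 0.4 kcal/mol, which counts as about the same.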